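`CC(=O)c1ccc([C@@H:5]([CH:2]=[CH2:9])[S:4][C:1]#[N:3])cc1>>CC(=O)c1ccc(/[CH:5]=[CH:2]/[CH2:9][N:3]=[C:1]=[S:4])cc1`

`C1CCC([C@@H:5]([CH:2]=[CH2:9])[S:4][C:1]#[N:3])C1>>C1CCC(/[CH:5]=[CH:2]/[CH2:9][N:3]=[C:1]=[S:4])C1`

The two reactions shown share their class: either one, taken from left to right as drawn, is a [3,3]-sigmatropic rearrangement of an allylic cyanate or thiocyanate to an isocyanate or isothiocyanate.

One group separates the two structures: C5 carries a 4-acetylphenyl group in the 4-acetylphenyl member and a cyclopentyl group in the cyclopentyl member. On the left-hand side of each reaction stands an allylic thiocyanate. There C5 bears one hydrogen, the varied group, S4 and a vinyl unit made up of C2 and C9, while S4 carries the cyano group of C1 and N3. On the right-hand side stands an allylic isothiocyanate, with the chain C5, C2, C9 ending in N3, C1 and S4.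

In both members the N3-C9 bond is new on the right-hand side, and the S4-C5 bond is gone. C5-C2 rises to a double bond, and C2-C9 drops to a single bond. C1-S4 rises to a double bond, and N3-C1 is triple on the left-hand side and double on the right-hand side.

The varied group sits on C5 on both sides, and so stands directly on an atom whose bonds change. C5 is linked to C9, the carbon of the new bond, through C2. The cyclopentyl group is attached to C5 through one ring carbon. The 4-acetylphenyl group is attached through one ring carbon too, and its acetyl group stands further off, on the ring carbon para to that one.

One definition serves both members: right-hand side less left-hand side, taken between the reactant and the product, each at its lowest located minimum; the same structures, those optimised at B3LYP-D3(BJ)/def2-SVP, are used at both levels; a difference of 1.0 kcal/mol or less is too close to call; above that, the lower reaction energy is the more negative or less positive one; neither the kind of energy nor the medium changes: each number is an electronic reaction energy in the gas phase.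

At B3LYP-D3(BJ)/def2-SVP the 4-acetylphenyl member shows a reaction energy of -17.6 kcal/mol, the cyclopentyl member one of -12.3 kcal/mol: a difference of 5.3 kcal/mol, and the 4-acetylphenyl member lies lower.

The 4-acetylphenyl member's reaction energy at B3LYP-D3(BJ)/def2-TZVP amounts to -12.3 kcal/mol, the cyclopentyl member's to -8.1 kcal/mol: the 4-acetylphenyl member is lower in reaction energy by 4.2 kcal/mol.

The difference, the cyclopentyl member's reaction energy less the 4-acetylphenyl member's, is itself a reaction energy: that of a formal exchange, the cyclopentyl member's reaction run forwards and the 4-acetylphenyl member's run backwards.

The shifts from B3LYP-D3(BJ)/def2-SVP to B3LYP-D3(BJ)/def2-TZVP are +5.3 kcal/mol (the 4-acetylphenyl member) and +4.2 kcal/mol (the cyclopentyl member); that takes the difference from +5.3 kcal/mol to +4.2 kcal/mol: a change of 1.1 kcal/mol.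

For this class the count runs over 206 pairs, which draw on 148 reactions: the median sizes are 2.3 kcal/mol for the shift of a reaction energy and 0.4 kcal/mol for the change of a difference; in eight pairs out of ten the change stays at 0.8 kcal/mol or less; a lower member is named at B3LYP-D3(BJ)/def2-SVP in 152 pairs; at B3LYP-D3(BJ)/def2-TZVP that member stays lower in 145, gives way in none, and the call is too close in 7; this pair is part of that count.

If the pair is a new one of this class, the difference at B3LYP-D3(BJ)/def2-SVP is kept as the estimate at B3LYP-D3(BJ)/def2-TZVP, with 0.8 kcal/mol either way covering eight cases out of ten; the lower member stays the lower in 145 of 152 pairs that can be ranked; one reaction energy alone shifts by 2.3 kcal/mol in the median, at least double the 0.4 kcal/mol of a difference; agreement between the two settings is counted; the accuracy of either level is a separate matter.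

In this pair the difference changes by 1.1 kcal/mol, outside the rule's 0.8 kcal/mol; at B3LYP-D3(BJ)/def2-SVP as at B3LYP-D3(BJ)/def2-TZVP, the lower reaction energy belongs to the 4-acetylphenyl member.

How often such an estimate holds was counted on some computed cases of the class; for further cases it may hold less often.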